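`CC(C)C[C@H]1C[C@@:3]2(C)[N:5]=[N:9][C@@H:2]1[N:8]=[N:6]2`

C3 carries a methyl group and C2 a single hydrogen in the step as drawn, `CC(C)C[C@H]1C[C@@:3]2(C)[N:5]=[N:9][C@@H:2]1[N:8]=[N:6]2>>CC(C)C[C@H]1C[C:3](C)=[N:5][N:9]=[CH:2]1.[N:8]#[N:6]`. The step drawn here, read from left to right, is a retro-Diels-Alder loss of dinitrogen from the bicyclic adduct of an azine and an alkene. The ring neighbour of C3 is a methylene carbon, the ring neighbour of C2 is the carbon with the isobutyl group, and these two neighbours are bonded to each other. The reactant is a bicycle with three bridges of two atoms each. C3 and C2 are its bridgeheads. One bridge is the two carbons just named, one is N5 and N9, joined by a double bond, and one is N6 and N8, also joined by a double bond. C3 is bonded to N5 and N6, and C2 to N9 and N8. Two molecules stand on the product side. One is dinitrogen, `[N:8]#[N:6]`, made up of N6 and N8. The other, `C[C:3]1=[N:5][N:9]=[CH:2][C@@H](CC(C)C)C1`, has one ring of six atoms, four carbons and two neighbouring nitrogens. Two bonds break, C3-N6 and N8-C2. N6-N8, a double bond in the reactant, is a triple bond in dinitrogen. C3-N5 rises to a double bond, C2-N9 rises to a double bond, and N9-N5 drops to a single bond. A reaction energy is the difference between the separate, relaxed molecules of the two sides; the comparison is of electronic energies in the gas phase; the two levels differ in how the energy is computed, not in the structures: the geometries are those of B3LYP-D3(BJ)/def2-SVP. From B3LYP-D3(BJ)/def2-SVP to ωB97M-V/def2-TZVP this step's reaction energy goes from -31.9 kcal/mol to -35.4 kcal/mol, a shift of -3.5 kcal/mol. In this class, with 538 steps counted, the median shift is -3.1 kcal/mol and eight of ten fall between -3.6 kcal/mol and -2.4 kcal/mol; this step is among those counted and lies inside that span. As to a further step of the class, take 3.1 kcal/mol off its reaction energy at B3LYP-D3(BJ)/def2-SVP to estimate the one at ωB97M-V/def2-TZVP, give or take 0.7 kcal/mol (how far that span reaches from its median); it is the shift's spread that the margin measures: how near either level comes to the true value is another matter. This step by the rule: -31.9 kcal/mol less 3.1 kcal/mol comes to -35.0 kcal/mol; at ωB97M-V/def2-TZVP the calculation gives -35.4 kcal/mol, a gap of 0.4 kcal/mol, inside the margin.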